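The bonds I have to make in `CCC[C:5](=[O:4])[CH:9]=[C:2]=[O:10].C1C[C:3](=[O:1])C1>>CCC[C:5]1=[CH:9][C:2](=[O:10])[O:1][C:3]2(CCC2)[O:4]1` are O4-C3 and C2-O1, and nothing is cut outright. As drawn, from left to right, this step is a [4+2] cycloaddition of an alpha-oxoketene with a carbonyl compound to a 1,3-dioxin-4-one. In the drawing, C3-O1 drops to a single bond, O4-C5 drops to a single bond, C9-C2 drops to a single bond and C5-C9 rises to a double bond. The oxygen O1 of the ketone ends up on C2, and the oxygen O4 of the side-chain carbonyl ends up on C3. The propyl chain stays on C5. The four-membered ring of `O=C1CCC1` comes through whole. The new ring in `CCCC1=CC(=O)OC2(CCC2)O1` has six members.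

How high is the barrier to this? That sounds like one question, yet a single saddle point can be quoted as several correct numbers. Which kind of energy do I read? From which zero do I count?

For the first number, energies are given in electronic energy at ωB97M-V/def2-TZVP//B3LYP-D3(BJ)/def2-SVP in the gas phase, unless something else is named, and a barrier is counted from the separated molecules. The calculation finds a barrier of 2.1 kcal/mol in electronic energy above the separated molecules at ωB97M-V/def2-TZVP//B3LYP-D3(BJ)/def2-SVP in the gas phase.

Now I go through the kinds of energy one at a time. Zero-point energy comes next, with a barrier of 4.6 kcal/mol in electronic energy with zero-point energy above the separated molecules at ωB97M-V/def2-TZVP//B3LYP-D3(BJ)/def2-SVP in the gas phase. For enthalpy I read a barrier of 3.6 kcal/mol in enthalpy above the separated molecules at ωB97M-V/def2-TZVP//B3LYP-D3(BJ)/def2-SVP in the gas phase. Free energy at a fixed pressure comes out as a barrier of 18.9 kcal/mol in free energy (harmonic, 1 atm) above the separated molecules at ωB97M-V/def2-TZVP//B3LYP-D3(BJ)/def2-SVP in the gas phase. The treatment of the low modes gives a barrier of 18.7 kcal/mol in free energy (low modes after Grimme, 1 atm) above the separated molecules at ωB97M-V/def2-TZVP//B3LYP-D3(BJ)/def2-SVP in the gas phase. The standard state is the reference at which a free energy is quoted: for dissolved molecules a fixed concentration, for gases a fixed pressure. On the concentration reference, the harmonic treatment gives a barrier of 17.0 kcal/mol in free energy (harmonic, 1 M) above the separated molecules at ωB97M-V/def2-TZVP//B3LYP-D3(BJ)/def2-SVP in the gas phase. With the low-mode treatment on that same reference, the calculation arrives at a barrier of 16.8 kcal/mol in free energy (low modes after Grimme, 1 M) above the separated molecules at ωB97M-V/def2-TZVP//B3LYP-D3(BJ)/def2-SVP in the gas phase.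

Then the zero. All of these count from the separated molecules. The two partners can also sit together as a complex, and the saddle point can be counted from there. Counted from that complex, the calculation has a barrier of 10.4 kcal/mol in electronic energy above the complex of the two partners at ωB97M-V/def2-TZVP//B3LYP-D3(BJ)/def2-SVP in the gas phase. Free energy with the low-mode treatment on the concentration reference gives a barrier of 12.5 kcal/mol in free energy (low modes after Grimme, 1 M) above the complex of the two partners at ωB97M-V/def2-TZVP//B3LYP-D3(BJ)/def2-SVP in the gas phase. How far apart do the two zeros lie? Counted from the complex of the two partners the barrier in electronic energy at B3LYP-D3(BJ)/def2-SVP in the gas phase is 11.0 kcal/mol higher than counted from the separated molecules. Keep basis-set superposition in mind: with a double-zeta basis, partners that sit close use each other's basis functions, so the complex and the saddle point both come out a few kcal/mol too low relative to the separated molecules.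

Where does the step lead? The path shows a -19.1 kcal/mol reaction energy in electronic energy between the minima at the two ends of the path at B3LYP-D3(BJ)/def2-SVP in the gas phase. The step shows a -20.9 kcal/mol reaction energy in electronic energy between the minima at the two ends of the path at ωB97M-V/def2-TZVP//B3LYP-D3(BJ)/def2-SVP in the gas phase.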